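At the reactant end of the path the two partners stand apart in the drawing, and a careful reader accepts only what that drawing shows. The reaction as drawn is `CC(C)(C)[C:1]#[N+:2][N-:4]C.CO[C:8]#[CH:3]>>CO[c:8]1[n:4](C)[n:2][c:1](C(C)(C)C)[cH:3]1`. One partner, `C[N-:4][N+:2]#[C:1]C(C)(C)C`, is a chain of three atoms, C1, N2 and N4. C1 carries a tert-butyl group and is joined to N2 by a triple bond; N2 holds a positive formal charge, N4 a negative one, and N4 carries a methyl group. The other partner, `[CH:3]#[C:8]OC`, has a triple bond between C8 and C3; C8 carries a methoxy group and C3 a hydrogen. On the right stands `CO[c:8]1[cH:3][c:1](C(C)(C)C)[n:2][n:4]1C`, a ring of five atoms: C1, N2, N4, C8 and C3, with the formal charges gone.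

As drawn, from left to right, this step is a 1,3-dipolar cycloaddition of a nitrile imine to an alkyne.

Read the labels with care. The drawing pairs C1 with C3 and N4 with C8, so two bonds must form, C1-C3 and N4-C8. C1-N2 and C3-C8 are triple bonds on the left and are triple no longer in the ring. N2 and N4 stay joined, the methyl group stays on N4, the methoxy group on C8, the tert-butyl group on C1, and C3 keeps its hydrogen.

A sceptic asks for the terms before any figure: what follows is electronic energy at B3LYP-D3(BJ)/def2-SVP in the gas phase, with each barrier counted from the complex of the two partners, wherever nothing else is named. Likewise, the bond orders are of Wiberg's kind, in the IAO basis and the charges are IAO charges.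

How far apart are C1 and C3, and how far apart are N4 and C8? In the calculation, 2% into the stretch of the path in which the bonds change, the electronic energy at B3LYP-D3(BJ)/def2-SVP in the gas phase stands at 7.4 kcal/mol above the complex of the two partners; C1-C3 is 2.58 Å long (bond order 0.08), N4-C8 is 2.64 Å long (0.07).

Where does the transition state lie? The transition state lies at 17% of the stretch of the path in which the bonds change.

And how high does it stand? The calculation finds a barrier that comes to 9.3 kcal/mol above the complex of the two partners, in electronic energy at B3LYP-D3(BJ)/def2-SVP in the gas phase. Beside it stands a barrier that comes to 11.5 kcal/mol above the complex of the two partners, in electronic energy at ωB97M-V/def2-TZVP//B3LYP-D3(BJ)/def2-SVP in the gas phase.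

How far have the two forming bonds come at that point? At the transition state the two forming bonds stand, on average, at 14% of their change in bond order; under 40% counts as early and over 60% as late, so it is early; the per cent of the stretch measures something else, the place on the way.

Now C1-C3 and N4-C8 once more: what lengths and bond orders do they reach further on? On the computed path, 76% into the stretch of the path in which the bonds change, the electronic energy at B3LYP-D3(BJ)/def2-SVP in the gas phase stands at 64.8 kcal/mol below the complex of the two partners; C1-C3 is 1.61 Å long (bond order 1.07), N4-C8 is 1.68 Å long (0.92). Note that at 76% of that stretch the path is not yet at its end: the energy there lies 48.4 kcal/mol above the minimum at the product end of the path. The step carries a reaction energy of -113.2 kcal/mol between the minima at the two ends of the path, in electronic energy at B3LYP-D3(BJ)/def2-SVP in the gas phase.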